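`C[C@@H:7](O)[N@@H+:9](C)[O-:1]`

Let us put the two bonds on the board: C7-O1 forms and C7-N9 breaks. That is the whole list of changes, and everything else in the molecule keeps its partners.

The starting structure is `C[C@@H:7](O)[N@@H+:9](C)[O-:1]`. We read it slowly. C7 is a carbon that carries a methyl group, a hydroxyl group, a hydrogen and the nitrogen N9. N9 carries a formal positive charge and has four neighbours: C7, a methyl group, a hydrogen and the oxygen O1. O1 carries the formal negative charge and is bonded to N9 alone. The product is `C[CH:7](O)[O:1][NH:9]C`. There O1 stands between C7 and N9, both formal charges are gone, and N9 keeps its methyl group and its hydrogen. So the carbon C7, with everything attached to it, moves from the nitrogen to the neighbouring oxygen, while the nitrogen-oxygen link stays in place throughout.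

That leaves us with questions for the path. Where in the stretch of bond changes does the transition state lie? How high is the barrier? At what distances do C7 and its two partners stand at the top, and what bond orders go with them? And where do the atoms stand, and what is the energy, near the product end?

Two conventions go on the board once, and then we can leave them alone. On bonding, by bond order is meant the Wiberg bond order in the IAO basis. On energies, barriers are counted from the minimum at the reactant end of the path; unless something else is named they are given in electronic energy, in the gas phase, at B3LYP-D3(BJ)/def2-SVP.

Now we walk along the path from the reactant end. The thing to watch is C7 and its two contacts, one to the nitrogen it is attached to and one to the oxygen it is heading for. As for the location of the top, the transition state lies at 31% of the stretch of the path in which the bonds change. We stop there and look at both distances side by side: at 31% of the stretch of the path in which the bonds change the electronic energy at B3LYP-D3(BJ)/def2-SVP in the gas phase is 51.7 kcal/mol above the minimum at the reactant end of the path, with C7-O1 at 2.00 Å (bond order 0.31), C7-N9 at 1.92 Å (0.39). On the character of that saddle point, judged by how far the bond changes have come, the transition state is central. And on the shape of the whole route, the path runs in one stage.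

For each bond we can also ask where its own midpoint of change lies. In the calculation, C7-N9 reaches half of its change at 29% of the stretch of the path in which the bonds change, and C7-O1 reaches half of its change at 43% of that stretch.

The height question comes next. For this migration the path itself has a barrier in electronic energy above the minimum at the reactant end of the path at B3LYP-D3(BJ)/def2-SVP in the gas phase that comes to 51.7 kcal/mol. A single-point energy on the same geometries yields a barrier in electronic energy above the minimum at the reactant end of the path at ωB97M-V/def2-TZVP//B3LYP-D3(BJ)/def2-SVP in the gas phase that comes to 53.9 kcal/mol.

What remains is the product end. Here we look again at C7, at the oxygen that now holds it, and at the nitrogen it has left. Close to the end of the stretch, at 97% of the stretch of the path in which the bonds change the electronic energy at B3LYP-D3(BJ)/def2-SVP in the gas phase is 5.6 kcal/mol below the minimum at the reactant end of the path, with C7-O1 at 1.58 Å (bond order 0.83), C7-N9 at 2.24 Å (0.02).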